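A: Seeing `C/[CH:9]=[N:3]\[C:6](C)=[CH:5]/C>>C[CH:9]1[N:3]=[C:6](C)[CH:5]1C`, the forecaster thought at once of an electrocyclic ring closure of a conjugated four-atom chain.

B: Which atoms make up that chain, and what happens to them as drawn?

A: The chain runs C9, N3, C6, C5, with a methyl group on each of C9, C6 and C5. C9 and C5 are its two ends. C9-C5 forms and closes a four-membered ring. C9-N3 drops to a single bond, C6-C5 drops to a single bond, and C6-N3 rises to a double bond.

B: How did the forecaster get from that drawing to a barrier?

A: The forecaster judged the closure to be uphill, trading two conjugated double bonds for one isolated double bond and a four-membered ring. It reasoned that the ring opening would be the downhill direction, with a barrier of its own. The forecaster concluded that the closure would have to climb that barrier plus the reaction energy. The methyl groups should not change this much.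

B: And what look did it give the transition state?

A: The forecaster reasoned that an uphill closure would place the transition state late, nearer the product than the reactant. It expected the forming C9-C5 bond to be fairly short by then, though still some distance from the final single bond.

B: Good. What is the basis of the calculation, and how high is the climb?

A: The level is ωB97M-V/def2-TZVP//B3LYP-D3(BJ)/def2-SVP in the gas phase and the energies are given in electronic energy, unless something else is named; a barrier is counted from the minimum at the reactant end of the path. The closure carries a 48.5 kcal/mol barrier in electronic energy above the minimum at the reactant end of the path at ωB97M-V/def2-TZVP//B3LYP-D3(BJ)/def2-SVP in the gas phase. The blind forecast of 42.0 kcal/mol for the barrier in electronic energy above the minimum at the reactant end of the path at ωB97M-V/def2-TZVP//B3LYP-D3(BJ)/def2-SVP in the gas phase was 6.5 kcal/mol too low.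

B: What separates the two ends of the path?

A: The closure as a whole comes with a 0.1 kcal/mol reaction energy in electronic energy between the minima at the two ends of the path at ωB97M-V/def2-TZVP//B3LYP-D3(BJ)/def2-SVP in the gas phase.

B: Now the new bond. What distances does it pass through?

A: The closed ring has a C9-C5 distance of 1.56 Å at the product end of the path. The optimised saddle point has a C9-C5 distance of 2.21 Å at the transition state. The forecast of 2.15 Å for C9-C5 was 0.06 Å too short, which counts as a hit.

B: How does the path run, and what do the two ring-closing carbons carry?

A: Charges are IAO charges and bond orders are Wiberg bond orders in the IAO basis, at B3LYP-D3(BJ)/def2-SVP. In the calculation, along the path the bonds change in one stage. C5 carries a charge of -0.19 e on C5 at the reactant end of the path and a charge of -0.20 e on C5 at the transition state. C9 carries a charge of 0.05 e on C9 at the reactant end of the path and a charge of 0.06 e on C9 at the transition state.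

B: And the bond orders at the saddle point?

A: The new bond shows a C9-C5 bond order of 0.51, and C9-C5 has covered 51% of the way to its product bond order. The other three bonds of the chain show a C6-C5 bond order of 1.31, a C6-N3 bond order of 1.53 and a C9-N3 bond order of 1.36.

B: Where on the path does that place the saddle point?

A: The blind forecast that the transition state would be late does not hold: this is a central transition state.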